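`O=[C:4]=[CH:1]Cl.CCC(C)=[C:5]=[O:3]`

On the end carbon C1 of chloroketene, `O=[C:4]=[CH:1]Cl`, sit a chlorine atom and a hydrogen atom; next to it stands C4, the central carbon of this ketene, double-bonded to C1 and to an unlabelled oxygen. In the partner, ethylmethylketene, `CCC(C)=[C:5]=[O:3]`, the central carbon C5 is double-bonded to O3 and to an unlabelled carbon that bears an ethyl group and a methyl group. Each molecule is thus a chain of two cumulated double bonds, running from carbon through carbon to oxygen. The two molecules combine as `O=[C:4]=[CH:1]Cl.CCC(C)=[C:5]=[O:3]>>CC/C(C)=[C:5]1/[C@H:1](Cl)[C:4](=O)[O:3]1`. Two bonds form: C1-C5 forms between the chlorine-bearing carbon of chloroketene and the central carbon of its partner, and C4-O3 forms between the central carbon of chloroketene and the oxygen of its partner. In the same step, C1-C4 drops to a single bond and C5-O3 drops to a single bond. The product, `CC/C(C)=[C:5]1\[O:3][C:4](=O)[C@H:1]1Cl`, holds a four-membered ring of three carbons and one oxygen. The ring atoms are C5, C1, C4 and O3, in that sequence, and O3 is bonded to C5. C1 keeps its chlorine and its hydrogen and now has four different neighbours: chlorine, hydrogen, C4 and C5. The product is drawn with one configuration at this centre. C4 keeps its unlabelled oxygen as a ring carbonyl group, so the ring is a cyclic ester with O3 as its ester oxygen. The ethyl group and the methyl group stay together on their carbon, which now lies outside the ring and is joined to C5 by a double bond.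

44 reactions that we have computed ourselves make up a card of this reaction's class: each, as drawn, a [2+2] cycloaddition of two ketenes to a 4-alkylidene beta-lactone (the diketene type), each with a path that joins its two ends; all of them pair ketene or a monosubstituted ketene with a disubstituted ketene, come from parent structures in which the group on the end carbon of one ketene and the second group, beside methyl, on the end carbon of the other are varied, and have 8 to 10 non-hydrogen atoms in all. The level is ωB97M-V/def2-TZVP//B3LYP-D3(BJ)/def2-SVP in the gas phase, the energies are electronic, and a barrier counts from the separated molecules. The card's median barrier is 15.7 kcal/mol, and eight of ten of its barriers lie between 9.5 kcal/mol and 20.2 kcal/mol. The card's test on itself: each member is left out in turn and given the median of the others; the mean absolute error is 3.5 kcal/mol, and 43% of the estimates lie within two kcal/mol. Left out in its turn, this reaction is given 15.5 kcal/mol. The calculation gives a barrier of 19.6 kcal/mol. Against the card's middle eight tenths this barrier lies inside the span. The estimate missed by 4.1 kcal/mol, too low; that is larger than the card's mean error of 3.5 kcal/mol. At the saddle point, C1-C5 measures 1.63 Å to 2.05 Å in eight of ten of the card's reactions, 1.91 Å by the card's estimate and 2.02 Å in the calculation; C4-O3 measures 2.18 Å to 2.51 Å in eight of ten of the card's reactions, 2.42 Å by the card's estimate and 2.10 Å in the calculation. As judged by how far its bonds have changed, the saddle point is early.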